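Notes to self on the ring opening of `COC[C@:8]1(C)[CH2:6][O:4][O:7][O:3]1`. Start with what sits where. The ring is five-membered, with three oxygens in a row, O3, O7 and O4, and two carbons. C8 has no hydrogen: it bears a methyl group and a methoxymethyl group and is bonded to O3. C6 is a plain methylene bonded to O4. In this step C6-C8 breaks and O7-O3 breaks. O3-C8 rises to a double bond, which gives the ketone `COCC(C)=O`. C6-O4 rises to a double bond in the other fragment, `[CH2:6]=[O+:4][O-:7]`, drawn with a positive O4 and a negative O7.

What would one say from the drawings alone? The forecaster reasoned that the oxygen-oxygen bond is weak and should be the cheap part to break. It thought that the cost of the carbon-carbon bond would be repaid by the two new pi bonds forming in the same motion. The forecaster argued that two alkyl groups on the developing carbonyl carbon should make the climb easier than in an unsubstituted ring. For the energy balance, the forecaster judged that ring and fragments should lie close, and it reasoned that making a ketone would tip the step toward the products.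

Now the numbers, convention first: barriers are counted from the reactant at its lowest located minimum; unless something else is named they are given in electronic energy, in the gas phase, at ωB97M-V/def2-TZVP//B3LYP-D3(BJ)/def2-SVP. The saddle point stands at a 27.4 kcal/mol barrier in electronic energy above the reactant at its lowest located minimum at ωB97M-V/def2-TZVP//B3LYP-D3(BJ)/def2-SVP in the gas phase. On the height, the blind forecast of 18.0 kcal/mol for the barrier in electronic energy above the reactant at its lowest located minimum at ωB97M-V/def2-TZVP//B3LYP-D3(BJ)/def2-SVP in the gas phase lies 9.4 kcal/mol under the calculated value. Counting instead from the other starting point available leaves a 27.4 kcal/mol barrier in electronic energy above the minimum at the reactant end of the path at ωB97M-V/def2-TZVP//B3LYP-D3(BJ)/def2-SVP in the gas phase. Between the two sides the computed balance is a 7.9 kcal/mol reaction energy in electronic energy between the separate, relaxed molecules of the two sides at ωB97M-V/def2-TZVP//B3LYP-D3(BJ)/def2-SVP in the gas phase. The blind forecast of -3.0 kcal/mol for the reaction energy in electronic energy between the separate, relaxed molecules of the two sides at ωB97M-V/def2-TZVP//B3LYP-D3(BJ)/def2-SVP in the gas phase lies 10.9 kcal/mol under the calculated value.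

Then the ladder of energy kinds for the same saddle point. With vibrations at their zero level included, going from electronic energy to electronic energy with zero-point energy at B3LYP-D3(BJ)/def2-SVP in the gas phase lowers the barrier, counted from the reactant at its lowest located minimum, by 2.0 kcal/mol. The enthalpy of activation is the difference in heat content between saddle point and reactant, thermal terms added to the zero-point-corrected energy. The calculation has a 25.6 kcal/mol barrier in enthalpy above the reactant at its lowest located minimum at ωB97M-V/def2-TZVP//B3LYP-D3(BJ)/def2-SVP in the gas phase. One rung on comes a 25.2 kcal/mol barrier in free energy (harmonic, 1 atm) above the reactant at its lowest located minimum at ωB97M-V/def2-TZVP//B3LYP-D3(BJ)/def2-SVP in the gas phase. Changing the treatment of the low modes leaves a 25.2 kcal/mol barrier in free energy (low modes after Grimme, 1 atm) above the reactant at its lowest located minimum at ωB97M-V/def2-TZVP//B3LYP-D3(BJ)/def2-SVP in the gas phase. With the other standard state the value to quote is a 25.2 kcal/mol barrier in free energy (low modes after Grimme, 1 M) above the reactant at its lowest located minimum at ωB97M-V/def2-TZVP//B3LYP-D3(BJ)/def2-SVP in the gas phase. ωB97M-V/def2-TZVP puts the barriers of this class too high, and here B3LYP-D3(BJ)/def2-SVP happens to be the better guide: in the gas phase it gives this step an electronic barrier of 17.9 kcal/mol above the minimum at the reactant end of the path.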